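`CO[C:4]1=[CH:1][C@@H:10]2[C:11](=O)[O:2][C@H:8]1[C:7](C)=[C:5]2OC`

Ask what has to be made and broken, and you land on two bonds that break, C10-C11 and C8-O2: `CO[C:4]1=[CH:1][C@@H:10]2[C:11](=O)[O:2][C@H:8]1[C:7](C)=[C:5]2OC>>CO[c:4]1[cH:1][cH:10][c:5](OC)[c:7](C)[cH:8]1.O=[C:11]=[O:2]`. The step drawn here, read from left to right, is a retro-Diels-Alder loss of carbon dioxide from the bicyclic adduct of a 2-pyrone and an alkyne. What do you have on the left? You have a bicycle: a six-membered carbon ring spanned by a lactone bridge of two atoms. At one end of that bridge, C10 holds the carbonyl carbon C11; at the other end, C8 holds the ester oxygen O2. C10 and C8 each carry one hydrogen. The ring has two carbon-carbon double bonds, C1-C4 and C5-C7. C4 and C5 each bear a methoxy group, C7 bears a methyl group, and C1 carries a hydrogen. And on the right? You find two molecules: a benzene ring built from those six carbons, with its two methoxy groups and its methyl group, and carbon dioxide, made up of C11, O2 and the carbonyl oxygen. What is new there? No pair of atoms that stood apart on the left is joined on the right. O2-C11 rises to a double bond. In the ring, C10-C1, C10-C5, C4-C8 and C8-C7 gain double-bond character, while C1-C4 and C5-C7 become ring bonds of the benzene. By reaction energy is meant the difference between the separate, relaxed molecules of the two sides; one set of geometries, optimised at B3LYP-D3(BJ)/def2-SVP, serves both levels; electronic energies in the gas phase are used throughout. From B3LYP-D3(BJ)/def2-SVP to B3LYP-D3(BJ)/def2-TZVP this step's reaction energy goes from -45.8 kcal/mol to -51.0 kcal/mol: the reaction energy shifts by -5.2 kcal/mol. For this class (367 counted steps), the median shift is -5.2 kcal/mol, with eight of ten between -6.1 kcal/mol and -4.8 kcal/mol; this step, one of those counted, lies inside that span. For a further step of this class, take 5.2 kcal/mol off its reaction energy at B3LYP-D3(BJ)/def2-SVP to estimate the one at B3LYP-D3(BJ)/def2-TZVP, with a margin of 0.9 kcal/mol, that span's farthest reach from its median; what the margin covers is the shift's spread among the counted steps, not the error of either level. Worked on this step, -45.8 kcal/mol less 5.2 kcal/mol makes -51.0 kcal/mol: the value at B3LYP-D3(BJ)/def2-TZVP, to the tenth. B3LYP-D3(BJ)/def2-TZVP puts this step's reaction energy too low: on the same geometries ωB97M-V/def2-TZVP gives -42.2 kcal/mol.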